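`COc1ccc([C:9]2=[C:2](C)[C:7](=[O:3])[C:8](=[O:5])[O:4]2)cc1`

Let us begin at the board with the ring as drawn. It has five atoms: O4, C8, C7, C2 and C9. C9 carries an aryl ring with a para methoxy group, and C2 carries a methyl group. C7 and C8 are bonded to each other, and each has a carbonyl oxygen, O3 on C7 and O5 on C8. Here is the reaction as we draw it: `COc1ccc([C:9]2=[C:2](C)[C:7](=[O:3])[C:8](=[O:5])[O:4]2)cc1>>COc1ccc([C:9]([C:2](C)=[C:7]=[O:3])=[O:4])cc1.[C-:8]#[O+:5]`.

The step drawn here, read from left to right, is a loss of carbon monoxide from a furan-2,3-dione to an alpha-oxoketene.

Two ring bonds break, O4-C8 and C8-C7, and C8 leaves with O5. In the drawn product, C2-C9 drops to a single bond, C7-C2 rises to a double bond, O4-C9 rises to a double bond and C8-O5 rises to a triple bond.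

What should such a step cost? The forecaster pictured one concerted motion for both ring bonds. The forecaster expected the donating aryl group to lower the barrier somewhat from that of a bare dione. The forecaster reasoned that the reaction trades two single bonds for extra pi bonding in carbon monoxide and the ketene. The forecaster concluded that the step should be uphill in electronic energy. Relief of the repulsion between the two neighbouring carbonyls should offset part of that climb.

Now we turn to the calculation, and first we agree on terms: barriers are counted from the reactant at its lowest located minimum; unless something else is named they are given in electronic energy, in the gas phase, at ωB97M-V/def2-TZVP//B3LYP-D3(BJ)/def2-SVP.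

The calculation places the saddle point at a 34.0 kcal/mol barrier in electronic energy above the reactant at its lowest located minimum at ωB97M-V/def2-TZVP//B3LYP-D3(BJ)/def2-SVP in the gas phase. On that height, the blind forecast of 31.0 kcal/mol for the barrier in electronic energy above the reactant at its lowest located minimum at ωB97M-V/def2-TZVP//B3LYP-D3(BJ)/def2-SVP in the gas phase lies 3.0 kcal/mol under the calculated value.

Let us now walk through the kinds of energy for this one saddle point, one entry at a time. The first entry on the board is a 31.0 kcal/mol barrier in electronic energy with zero-point energy above the reactant at its lowest located minimum at ωB97M-V/def2-TZVP//B3LYP-D3(BJ)/def2-SVP in the gas phase. Beneath it we write a 31.8 kcal/mol barrier in enthalpy above the reactant at its lowest located minimum at ωB97M-V/def2-TZVP//B3LYP-D3(BJ)/def2-SVP in the gas phase. The next entry is a 29.8 kcal/mol barrier in free energy (harmonic, 1 atm) above the reactant at its lowest located minimum at ωB97M-V/def2-TZVP//B3LYP-D3(BJ)/def2-SVP in the gas phase. Beside it we place a 30.2 kcal/mol barrier in free energy (low modes after Grimme, 1 atm) above the reactant at its lowest located minimum at ωB97M-V/def2-TZVP//B3LYP-D3(BJ)/def2-SVP in the gas phase.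

A standard state is the fixed concentration of each dissolved species to which a free energy is referred. On that footing we note a 29.8 kcal/mol barrier in free energy (harmonic, 1 M) above the reactant at its lowest located minimum at ωB97M-V/def2-TZVP//B3LYP-D3(BJ)/def2-SVP in the gas phase. Its partner entry is a 30.2 kcal/mol barrier in free energy (low modes after Grimme, 1 M) above the reactant at its lowest located minimum at ωB97M-V/def2-TZVP//B3LYP-D3(BJ)/def2-SVP in the gas phase.

So far every count has started at the reactant at its lowest located minimum. The minimum at the reactant end of the path is a starting point of its own. From there we have a 34.0 kcal/mol barrier in electronic energy above the minimum at the reactant end of the path at ωB97M-V/def2-TZVP//B3LYP-D3(BJ)/def2-SVP in the gas phase.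

Where does the step lead? The path shows a reaction energy of 18.2 kcal/mol in electronic energy between the minima at the two ends of the path at ωB97M-V/def2-TZVP//B3LYP-D3(BJ)/def2-SVP in the gas phase. The same two ends show a reaction energy of 26.6 kcal/mol in electronic energy between the minima at the two ends of the path at B3LYP-D3(BJ)/def2-SVP in the gas phase. The separated molecules show a reaction energy of 17.4 kcal/mol in electronic energy between the separate, relaxed molecules of the two sides at ωB97M-V/def2-TZVP//B3LYP-D3(BJ)/def2-SVP in the gas phase. The blind forecast of 12.0 kcal/mol for the reaction energy in electronic energy between the separate, relaxed molecules of the two sides at ωB97M-V/def2-TZVP//B3LYP-D3(BJ)/def2-SVP in the gas phase lies 5.4 kcal/mol under the calculated value.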